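Start with the groups at the reacting atoms, as drawn: `COc1ccc([C:7]#[N+:9][S-:4])cc1.C[C:5]#[C:3]Br>>COc1ccc(-[c:7]2[n:9][s:4][c:5](C)[c:3]2Br)cc1`. The step drawn here, read from left to right, is a 1,3-dipolar cycloaddition of a nitrile sulfide to an alkyne. Left side, first molecule, `COc1ccc([C:7]#[N+:9][S-:4])cc1`: C7 carries a benzene ring with a methoxy group para to it and is triple-bonded to N9; N9 has a formal plus charge, and S4, bonded to N9 and to nothing else, has a formal minus charge. Left side, second molecule, `C[C:5]#[C:3]Br`: an alkyne with its triple bond between C5 and C3, a methyl group on C5, a bromine on C3, and no hydrogen on either alkyne carbon. Right side, one molecule, `COc1ccc(-[c:7]2[n:9][s:4][c:5](C)[c:3]2Br)cc1`: an isothiazole. Its ring has five members, three carbons, one nitrogen and one sulfur, and the whole molecule is drawn with no formal charges. C7-N9 and C3-C5 are triple on the left and are ring bonds on the right, with both atom pairs still bonded. Two bonds form, and both are ring bonds of the product: C7-C3 and S4-C5. The new bond C7-C3 links the carbon with the aryl group to the carbon with the bromine. The new bond S4-C5 links sulfur to the carbon with the methyl group. One set of geometries, optimised at B3LYP-D3(BJ)/def2-SVP, serves both levels; a reaction energy is the difference between the separate, relaxed molecules of the two sides; electronic energies in the gas phase are used throughout. This step's reaction energy is -80.4 kcal/mol at B3LYP-D3(BJ)/def2-SVP and -87.7 kcal/mol at ωB97M-V/def2-TZVP, a shift of -7.3 kcal/mol. In this class, with 396 steps counted, the shift has its median at -6.5 kcal/mol; -8.3 kcal/mol to -4.7 kcal/mol holds eight of ten; this step is among those counted and lies inside that span. For a further step in this class, its reaction energy at B3LYP-D3(BJ)/def2-SVP less 6.5 kcal/mol stands for the one at ωB97M-V/def2-TZVP, with a margin of 1.8 kcal/mol, that span's farthest reach from its median; it is the shift's spread that the margin measures: how near either level comes to the true value is another matter. For this step the rule yields -80.4 kcal/mol less 6.5 kcal/mol, that is -86.9 kcal/mol, where ωB97M-V/def2-TZVP gives -87.7 kcal/mol, a gap of 0.8 kcal/mol, inside the margin.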